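Notes on this one, starting from what is drawn: `C=[C:6]1[O:3][C:5](=O)[C@@:7]1(C)C(=O)N(C)C>>C=[C:6]=[C:7](C)C(=O)N(C)C.O=[C:5]=[O:3]`. C7 carries a methyl group and the dimethylamide group, the latter attached through its amide carbonyl carbon. C7 is also a quaternary stereocentre, with ring bonds to C5 and C6. Next door, C6 carries the exocyclic methylene group and a ring bond to O3. C5 is the lactone carbonyl carbon: it bears an exocyclic oxygen and links O3 to C7. The step drawn here, read from left to right, is a loss of carbon dioxide from a 4-alkylidene beta-lactone to an allene.

The ring of the reactant has four members, three carbons and one oxygen, and two of its carbons, C5 and C6, each bear an exocyclic double bond. All four ring bonds change in this step. Two bonds break: C7-C5 and O3-C6. Those two share no atom, so the ring comes apart into two fragments, C5 with O3 and C6 with C7. C5-O3 rises to a double bond, and C5 now bears two oxygens, each by a double bond: that is carbon dioxide, `O=C=O`. C7-C6 rises to a double bond, and C6 now stands between two double bonds, one to the methylene carbon and one to C7: that is the allene `C=[C:6]=[C:7](C)C(=O)N(C)C`. C7 now bears the methyl group, the dimethylamide group and the double bond to C6, and the stereocentre drawn in the reactant is gone. The dimethylamide group itself is drawn unchanged on both sides, and so is the methyl group.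

The geometries come from B3LYP-D3(BJ)/def2-SVP; the barriers, electronic energies in the gas phase, count from the reactant at its lowest located minimum. +4.3 kcal/mol: by so much this step's barrier moves from B3LYP-D3(BJ)/def2-SVP, 46.4 kcal/mol, to ωB97M-V/def2-TZVP, 50.7 kcal/mol. Among the 39 steps of its class computed alike the median move is +3.8 kcal/mol; between +3.2 kcal/mol and +4.4 kcal/mol lie eight of ten: this step lies inside that span. The barrier at B3LYP-D3(BJ)/def2-SVP with the class's median added came within 0.6 kcal/mol of the barrier at ωB97M-V/def2-TZVP in eight of ten or more of these steps: allow for as much on a next step of the class. For this step too the sum came within the allowance: 50.2 kcal/mol, 0.5 kcal/mol from its barrier at ωB97M-V/def2-TZVP; taken as it is, the barrier at B3LYP-D3(BJ)/def2-SVP misses that at ωB97M-V/def2-TZVP by 4.3 kcal/mol; this step is itself among the 39 steps counted.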